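On seeing `C[C:3](=[C:1]=O)/[CH:2]=[CH:7]/N` beside `C[C:3]1=[CH:2][CH:7](N)[C:1]1=O`, the forecaster thought of a ring closure in which the open chain of four carbon atoms becomes a four-membered ring. The drawn structures show what has to happen. C7 is the alkene carbon that bears the amino group, and C1 is the carbon that carries the oxygen and is double-bonded to C3. C3 bears the methyl group and is joined by a single bond to C2. The bond C7-C1 forms. C3-C1 drops to a single bond, C3-C2 rises to a double bond, and C2-C7 drops to a single bond. In the product C1 remains a carbonyl carbon, and the amino group sits on a ring carbon with four single bonds.

The forecaster reasoned that the chain would have to twist and that the carbon bearing oxygen would have to bend, which should cost energy in an unsubstituted chain. The forecaster argued that the amino group should make C7 a nucleophilic carbon (a mistake, since the nucleophilic carbon of an enamine is the far one, here C2), and that the oxygen should pull density from C1 and leave it electrophilic. On that premise, a push from one end and a pull from the other were expected to assist the closure. The forecaster assumed that the methyl group would add only a small help. The forecaster concluded that the barrier should lie below that of the unsubstituted chain. With such assistance, the saddle point was expected to come while the new bond was still long and the geometry still looked like the open chain. The forecaster judged the transition state to be early, and it reasoned that C7-C1 would there be longer than a full single bond yet within reach of the forming interaction.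

Now the calculation. At the saddle point the reacting atoms form a ring of four atoms, and the motion across it has a single imaginary frequency of 596i cm-1. As to the course of the closure, the path runs in one stage. The optimised structure has C7-C1 at 2.11 Å at the transition state, and the ring in the end holds C7-C1 at 1.58 Å at the product end of the path. On this distance, the blind forecast of 2.15 Å for C7-C1 at the transition state was 0.04 Å too long, which counts as a hit.

The height of the saddle point comes next, and it needs a convention: barriers are counted from the minimum at the reactant end of the path; unless something else is named they are given in electronic energy, in the gas phase, at M06-2X/def2-TZVP//B3LYP-D3(BJ)/def2-SVP. The closure then meets a barrier of 26.7 kcal/mol in electronic energy above the minimum at the reactant end of the path at M06-2X/def2-TZVP//B3LYP-D3(BJ)/def2-SVP in the gas phase. The blind forecast of 14.0 kcal/mol for the barrier in electronic energy above the minimum at the reactant end of the path at M06-2X/def2-TZVP//B3LYP-D3(BJ)/def2-SVP in the gas phase was 12.7 kcal/mol too low. The two ends of the path are separated by a reaction energy in electronic energy between the minima at the two ends of the path at M06-2X/def2-TZVP//B3LYP-D3(BJ)/def2-SVP in the gas phase that comes to 2.2 kcal/mol.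

The remaining question is how far the bonds have come at the top, and here charges are IAO charges and bond orders are Wiberg bond orders in the IAO basis, at B3LYP-D3(BJ)/def2-SVP. The new bond shows a bond order of 0.40 for C7-C1 at the transition state, and C7-C1 stands at 43% of its change in bond order. Around the ring the calculation finds a bond order of 1.31 for C3-C1, a bond order of 1.42 for C3-C2 and a bond order of 1.28 for C2-C7. Concerning the place of the saddle point along the path, the blind forecast that the transition state would be early does not hold: this is a central transition state.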